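`O=C1CC[N+:1](=[CH2:3])[N-:2]1.C[CH:9]=[CH2:7]>>C[C@@H:9]1[N:2]2C(=O)CC[N:1]2[CH2:3][CH2:7]1`

`O=C1CC[N+:1](=[CH2:3])[N-:2]1.C1CC1[CH:9]=[CH2:7]>>O=C1CC[N:1]2[CH2:3][CH2:7][C@H:9](C3CC3)[N:2]12`

Read from left to right, both reactions drawn here are of one class: each is a 1,3-dipolar cycloaddition of an azomethine imine to an alkene.

One group separates the two drawings: the methyl member has a methyl group on C9 of the alkene, and the cyclopropyl member has a cyclopropyl group on that atom. Everything else in the two reactions is drawn alike. The azomethine imine is a five-membered ring holding two adjacent nitrogens, a carbonyl group and two ring methylene groups. N1 carries the positive charge and a double bond to the methylene carbon C3, which stands outside the ring; N2 carries the negative charge and is bonded to the carbonyl carbon. In the alkene, the terminal methylene carbon C7 is double-bonded to C9. In both members C3-C7 forms and N2-C9 forms, and no bond breaks. C3-N1 drops to a single bond, and C7-C9 drops to a single bond. The changed group stands directly on a reacting atom: C9 gains the bond to N2. Each product is neutral, with two five-membered rings sharing a nitrogen-nitrogen bond. The new ring runs through N1, C3, C7, C9 and N2, and its C9 is a stereocentre that keeps the group.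

No lower barrier is named where the two lie within 1.0 kcal/mol; the zero of both barriers is the separated molecules; the numbers compared are barriers at B3LYP-D3(BJ)/def2-SVP in the gas phase; each structure is optimised at B3LYP-D3(BJ)/def2-SVP, and the harmonic frequencies are computed on it at the same level; the free energies are for 298.15 K, each molecule taken as an ideal gas at 1 atm; at the saddle point the two molecules move as one: of two molecules' translation and rotation only one molecule's is left, and the free energy counts that loss where the electronic energy does not.

For the methyl member the barrier in electronic energy is 4.7 kcal/mol, for the cyclopropyl member it is 2.1 kcal/mol; the gap is 2.6 kcal/mol, and the lower barrier is the cyclopropyl member's.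

The barriers in free energy are 19.9 kcal/mol for the methyl member and 17.8 kcal/mol for the cyclopropyl member; the gap is 2.1 kcal/mol, and the lower barrier is the cyclopropyl member's.

The barriers move by +15.2 kcal/mol for the methyl member and by +15.7 kcal/mol for the cyclopropyl member between electronic energy and free energy; taken as the cyclopropyl member's barrier less the methyl member's, the gap is -2.6 kcal/mol in electronic energy and -2.1 kcal/mol in free energy, a move of 0.5 kcal/mol.

For the 94 pairs counted in this class, which 113 reactions make up, by size, the median move is 15.2 kcal/mol for a barrier and 0.5 kcal/mol for a gap, and eight gaps of ten move by 1.0 kcal/mol or less; where the gap is called in electronic energy, in 63 pairs, the order holds in free energy in 57, turns in none and is too close to call in 6; this pair is one of those counted.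

Should a further pair of this class come up, the gap in electronic energy stands for the gap in free energy, give or take 1.0 kcal/mol in eight cases of ten; the barriers themselves move at least twice as far: 15.2 kcal/mol in the median against 0.5 kcal/mol; none of these numbers says how accurate the harmonic treatment is.

Here the gap moves by 0.5 kcal/mol, which is within the allowance of 1.0 kcal/mol; and the order stands: the lower barrier is the cyclopropyl member's in electronic energy and in free energy.

How often such an estimate holds was counted on some computed cases of the class; for further cases it may hold less often.

Each member's transition state is the endo one; the exo paths are not compared here.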